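Student: One allylic cyanate can give an E-alkene or a Z-alkene; which bonds change on each path, and how high is each barrier?

Tutor: Start with what is drawn. In `c1cc([C@H:3]([CH:5]=[CH2:4])[O:1][C:7]#[N:2])ccn1` the carbon C3 carries four things: a hydrogen, the pyridyl ring, the vinyl group made of C5 and C4, and the oxygen O1 of the cyanate group. O1 is bonded to C7, and C7 is triply bonded to N2. The methylene end C4 bears only hydrogens. Count along the chain from N2 through C7, O1, C3 and C5 to C4 and you have six atoms; these reacting atoms form a ring of six at the transition state.

The whole change reads `c1cc([C@H:3]([CH:5]=[CH2:4])[O:1][C:7]#[N:2])ccn1>>c1cc(/[CH:3]=[CH:5]/[CH2:4][N:2]=[C:7]=[O:1])ccn1`. The bond N2-C4 forms, and O1-C3 breaks. In the drawing C3-C5 and O1-C7 rise to double bonds, C5-C4 drops to a single bond and N2-C7 drops from a triple to a double bond, and the cyanate group becomes an isocyanate group attached through N2. Both paths change the same bonds. They go by the name of the alkene made at C3-C5: the E-alkene path ends in `O=C=NC/C=C/c1ccncc1`, the Z-alkene path in `O=C=NC/C=C\c1ccncc1`.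

From the structures alone, the forecaster reasoned that the pyridyl group on C3 could take one of two positions in a chair-like ring. It reasoned that the pseudo-equatorial position would lead to the E-alkene and the pseudo-axial one to the Z-alkene. The forecaster thought that the pseudo-axial ring would run into the cyanate fragment across the ring, and that conjugation would slightly help the E-arrangement. The forecaster expected that the E-alkene path would have the lower barrier.

Before any energy, the convention: the level is ωB97M-V/def2-TZVP//B3LYP-D3(BJ)/def2-SVP in the gas phase and the energies are given in electronic energy, unless something else is named; a barrier is counted from the reactant at its lowest located minimum. The blind forecast that the E-alkene path would have the lower barrier holds: the barrier in electronic energy above the reactant at its lowest located minimum at ωB97M-V/def2-TZVP//B3LYP-D3(BJ)/def2-SVP in the gas phase on the Z-alkene path, 18.9 kcal/mol, is higher than that on the E-alkene path, 16.1 kcal/mol. As for the size of the difference, the blind forecast of 2.5 kcal/mol for the gap by which the E-alkene path would lie below the other, both barriers taken in electronic energy above the reactant at its lowest located minimum at ωB97M-V/def2-TZVP//B3LYP-D3(BJ)/def2-SVP in the gas phase, came out 0.3 kcal/mol too small, which counts as a hit.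

Now follow each path to its saddle point. The optimised structure has 2.63 Å for N2-C4 and 1.98 Å for O1-C3 at the E-alkene transition state. On the other path the calculation finds 2.53 Å for N2-C4 and 2.03 Å for O1-C3 at the Z-alkene transition state. To say how far the bonds have come we need a measure: bond orders are Wiberg bond orders in the IAO basis, at B3LYP-D3(BJ)/def2-SVP. By that measure O1-C3 is further along than N2-C4 at the E-alkene transition state, and at the Z-alkene transition state, O1-C3 is further along than N2-C4. In the calculation the transition state is early in both paths. Set side by side, the mean share of their change in bond order that the two forming and breaking bonds have made at the E-alkene transition state, 34%, and that at the Z-alkene transition state, 37%, are about the same.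

From the common zero, the barrier in electronic energy above the reactant at its lowest located minimum at ωB97M-V/def2-TZVP//B3LYP-D3(BJ)/def2-SVP in the gas phase of the Z-alkene path lies 2.8 kcal/mol above that of the E-alkene path. The computed verdict is that the E-alkene path is favoured over the Z-alkene path, of the paths computed.

And the N2-C4 distance at the transition state, how does it go with the barrier?

In this pair the lower barrier in electronic energy above the reactant at its lowest located minimum at ωB97M-V/def2-TZVP//B3LYP-D3(BJ)/def2-SVP in the gas phase goes with the longer N2-C4 distance at the transition state.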